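Start with the groups at the reacting atoms, read off the drawing: `O=[C:4]=[CH2:9].CC(C)(C(F)(F)F)[C:6]#[CH:3]>>CC(C)(C(F)(F)F)[C:6]1=[CH:3][CH2:9][C:4]1=O`.

The step drawn here, read from left to right, is a [2+2] cycloaddition of a ketene with an alkyne to a cyclobutenone.

The ketene `[CH2:9]=[C:4]=O` is a chain of three heavy atoms, with oxygen double-bonded to C4 and two hydrogens on C9, which makes C9 a methylene end. The alkyne `[CH:3]#[C:6]C(C)(C)C(F)(F)F` has one hydrogen on C3. C6, its other triple-bonded carbon, carries a single carbon substituent, and that carbon bears two methyl groups and a trifluoromethyl group. The trifluoromethyl carbon therefore lies two bonds from C6. Two bonds form: C9-C3 joins the methylene end of the ketene to the hydrogen-bearing alkyne carbon, and C4-C6 joins the central ketene carbon to the substituted alkyne carbon. C9-C4, double in the ketene, drops to a single bond. C6-C3, triple in the alkyne, is a double bond in the product. The product `CC(C)(C1=CCC1=O)C(F)(F)F` has a four-membered ring, with the side group on an alkene carbon next to the ketone carbon.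

Nothing was optimised in a solvent model: the gas-phase geometries are kept, and the energy in such a model is computed on them as they are; a barrier is counted from the separated molecules; barriers are told in electronic energy, at B3LYP-D3(BJ)/def2-SVP. The barrier of this step is 22.8 kcal/mol in the gas phase, 22.5 kcal/mol in a conductor-like polarizable continuum model of toluene; the shift with the change of medium is -0.3 kcal/mol. Taking the 102 counted steps of the class together, the median of the shifts is -0.9 kcal/mol, and -1.5 kcal/mol to -0.2 kcal/mol is the span of eight in ten; this step is one of the counted; it lies within that span. Where a further step of this class comes in, the estimate of the barrier in the conductor-like model of toluene is the value in the gas phase less 0.9 kcal/mol, in most cases within 0.7 kcal/mol, the span's greatest distance from the median; the margin takes up the spread of the shift: how near a continuum model comes to a real solvent is another matter; the margin of this class is larger than half of its median shift (0.7 kcal/mol against 0.9 kcal/mol): in eight of ten counted steps the barrier shifts the same way, by -1.5 kcal/mol at one end and -0.2 kcal/mol at the other, so the class gives the direction and not the size. For the step at hand, 22.8 kcal/mol less 0.9 kcal/mol gives 21.9 kcal/mol, while the conductor-like model of toluene gives 22.5 kcal/mol, so that 0.6 kcal/mol lies between the two, inside the margin; with nothing taken off the gap would be 0.3 kcal/mol: on this step the rule does worse than leaving the barrier as it is.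

How often such an estimate holds was counted on some computed cases of the class; for further cases it may hold less often.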